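`Br[C:3]#[N+:6][O-:1].CN(C)[C:5]#[N:7]`

Bromine sits on C3 of `[O-][N+]#CBr`, and a dimethylamino group sits on C5 of `CN(C)C#N`; the whole change is drawn as `Br[C:3]#[N+:6][O-:1].CN(C)[C:5]#[N:7]>>CN(C)[c:5]1[o:1][n:6][c:3](Br)[n:7]1`. As drawn, from left to right, this step is a 1,3-dipolar cycloaddition of a nitrile oxide to a nitrile. In the nitrile oxide, C3 is triply bonded to N6, which carries a positive formal charge, and N6 is bonded to O1, which carries a negative one. In the cyano group, C5 is triply bonded to N7. Two bonds form, C3-N7 and O1-C5, each joining an end of the C3, N6, O1 chain to an atom of the cyano group. The triple bonds C3-N6 and N7-C5 become double bonds. New in the product is a five-membered ring closed by these two bonds, with bromine on C3 and the dimethylamino group on C5, and with the formal charges gone. Barriers from the separated molecules, in electronic energy, in the gas phase, on geometries optimised at B3LYP-D3(BJ)/def2-SVP. From B3LYP-D3(BJ)/def2-SVP to B3LYP-D3(BJ)/def2-TZVP this step's barrier goes from 7.5 kcal/mol to 9.2 kcal/mol: by +1.7 kcal/mol. Over 66 steps of the class, computed alike, that change has a median of +2.6 kcal/mol; its middle eight tenths run from +1.9 kcal/mol to +3.4 kcal/mol: this step lies under the lower end of that span. Take the barrier at B3LYP-D3(BJ)/def2-SVP of a next step computed alike and add the median of its class; the barrier at B3LYP-D3(BJ)/def2-TZVP should lie within 0.8 kcal/mol of that: eight of ten or more of the counted steps lay inside. Taken as it is, this step's barrier at B3LYP-D3(BJ)/def2-SVP misses the one at B3LYP-D3(BJ)/def2-TZVP by 1.7 kcal/mol; the class's median added gives a sum of 10.1 kcal/mol, 0.9 kcal/mol away: outside the allowance. The 66 steps counted include this step.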